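What happens at the atoms of this allylic cyanate when it turns into the isocyanate?

Start with the groups on the reacting atoms in the drawing: `Brc1ccc(/[CH:7]=[CH:3]\[CH2:2][O:1][C:9]#[N:6])cc1>>Brc1ccc([C@@H:7]([N:6]=[C:9]=[O:1])[CH:3]=[CH2:2])cc1`. C7 carries a hydrogen and a phenyl ring with bromine in the para position, and a double bond joins it to C3. C2 is a methylene carbon bound to C3 and to O1, and O1 carries the cyano group, in which C9 is triple-bonded to N6.

The step drawn here, read from left to right, is a [3,3]-sigmatropic rearrangement of an allylic cyanate or thiocyanate to an isocyanate or isothiocyanate.

Now take the bonds one at a time. O1-C2 breaks, and N6-C7 forms as a new bond. C3-C7 drops to a single bond and C2-C3 rises to a double bond, which leaves a vinyl group on C7. C9-O1 rises to a double bond, and N6-C9 goes from a triple to a double bond, which makes N6, C9 and O1 the isocyanate group, bound to C7 through N6. In the product C7 bears four different groups, hydrogen, the bromophenyl ring, N6 and C3, and it is drawn as one enantiomer. At the saddle point the reacting atoms O1, C2, C3, C7, N6 and C9 form a ring of six atoms.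

Nothing was optimised in a solvent model: the gas-phase geometries are kept, and the energy in such a model is computed on them as they are; as its zero a barrier has the reactant at its lowest located minimum; all barriers rest on electronic energies from B3LYP-D3(BJ)/def2-SVP. This step's barrier stands at 12.8 kcal/mol in a conductor-like polarizable continuum model of acetonitrile and at 12.7 kcal/mol in the SMD (solvation model based on density) continuum model of acetonitrile, and the shift is -0.1 kcal/mol. Among the steps counted for the class, 384 in all, this change of model moves the barrier by -0.7 kcal/mol in the median; -1.3 kcal/mol to -0.3 kcal/mol covers eight of ten steps; this step belongs to those counted and lies above that span. For a further step that belongs to this class, the barrier in the conductor-like model of acetonitrile less 0.7 kcal/mol serves as the estimate of the one in the SMD model of acetonitrile, the margin being 0.6 kcal/mol (so far does the span reach from its median); the margin speaks of the shift alone and leaves open whether either model is right; more than half of the median shift is margin here (0.6 kcal/mol of 0.7 kcal/mol): the direction carries to a further step, the size much less so. On the present step 12.8 kcal/mol less 0.7 kcal/mol comes out at 12.1 kcal/mol; in the SMD model of acetonitrile the calculation finds 12.7 kcal/mol; the gap, 0.6 kcal/mol, lies inside the margin; with nothing taken off the gap would be 0.1 kcal/mol: on this step the rule does worse than leaving the barrier as it is; a step past the span's end nearer the median may still be inside the margin, which goes by the longer side.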